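For the step `C/[C:5](C1CC1)=[S+:6]\[O-:3].COC(=O)[CH:1]=[CH2:9]>>COC(=O)[C@@H:1]1[O:3][S:6][C@@:5](C)(C2CC2)[CH2:9]1`, how high is the barrier, how long are the two forming bonds at the transition state, and how far along the path does that transition state lie?

Looking at the structures, the forecaster thought that C5 would be the nucleophilic end of a bent dipole. It reasoned that the ester group would pull density out of the alkene and make the terminal carbon C9 the electrophilic site. The forecaster expected the main orbital interaction to run between C5 and C9. It reasoned that O3 would then close onto C1, the carbon with the ester group. The forecaster expected C5-C9 to be well advanced at the transition state and O3-C1 to lag behind. The forecaster guessed a longer distance for O3-C1 than for C5-C9 at the transition state. The forecaster thought that the methyl and cyclopropyl groups would raise the barrier somewhat as C5 turned quaternary. It guessed a value for the barrier from there. It judged the transition state central, roughly midway between reactants and product.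

The step drawn here, read from left to right, is a 1,3-dipolar cycloaddition of a sulfine (a thiocarbonyl oxide) to an alkene.

In the drawing, partner A is `C/[C:5](=[S+:6]\[O-:3])C1CC1`, which bears O3, C5 and S6, and partner B is `[CH2:9]=[CH:1]C(=O)OC`, which bears C1 and C9. C5 bears the methyl group and the cyclopropyl group, S6 stands between C5 and O3, C1 carries the ester group, and C9 is the methylene end of the alkene. The two bonds that form are C5-C9 and O3-C1, and they close a five-membered ring of C1, O3, S6, C5 and C9. C5-S6 drops to a single bond, and so does C9-C1.

The path has a single stage, and its saddle point has a single imaginary frequency of 391i cm-1. The optimised structure of that saddle point has C5-C9 measuring 2.13 Å at the transition state. The forecast of 2.20 Å for C5-C9 was 0.07 Å too long, which counts as a hit. The other forming bond stands with O3-C1 measuring 2.23 Å. The forecast of 2.50 Å for O3-C1 was 0.27 Å too long. The ring closes with C5-C9 measuring 1.55 Å at the product end of the path and O3-C1 measuring 1.44 Å.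

How far have the bonds come at the saddle point? By bond order is meant the Wiberg bond order in the IAO basis, by charge the IAO charge, at B3LYP-D3(BJ)/def2-SVP. The new ring bonds carry C5-C9 with a bond order of 0.43 at the transition state and O3-C1 with a bond order of 0.29. Elsewhere in the ring the calculation has C5-S6 with a bond order of 1.20, C9-C1 with a bond order of 1.47 and S6-O3 with a bond order of 1.15. C5-C9 has made 44% of its change in bond order, and O3-C1 has made 31% of its change in bond order. The two forming bonds have made 37% of their change in bond order on average. The blind forecast that the transition state would be central does not hold: the saddle point is early.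

Now the energies. Energies are given in electronic energy at ωB97M-V/def2-TZVP//B3LYP-D3(BJ)/def2-SVP in the gas phase, unless something else is named, and a barrier is counted from the separated molecules. This step's numbers are for its exo transition state. Turning to the frontier orbitals of the separated molecules, the gap from the HOMO of partner A to the LUMO of partner B at B3LYP-D3(BJ)/def2-SVP, 4.9 eV, is smaller than the gap from the HOMO of partner B to the LUMO of partner A at B3LYP-D3(BJ)/def2-SVP, 5.8 eV. The price of distorting the two molecules comes next in the account. The electronic distortion energy of partner B at B3LYP-D3(BJ)/def2-SVP in the gas phase, 7.4 kcal/mol, is smaller than that of partner A, 20.0 kcal/mol. The 20.0 kcal/mol of electronic energy to distort partner A, the 7.4 kcal/mol of electronic energy to distort partner B and the electronic interaction energy of -17.8 kcal/mol between them add up to the barrier of 9.6 kcal/mol in electronic energy above the separated molecules at B3LYP-D3(BJ)/def2-SVP in the gas phase. The step as a whole has a reaction energy in electronic energy between the separate, relaxed molecules of the two sides at ωB97M-V/def2-TZVP//B3LYP-D3(BJ)/def2-SVP in the gas phase that comes to -29.3 kcal/mol.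

How high is the barrier across the methods? With the saddle point and the minima on both sides kept as optimised at B3LYP-D3(BJ)/def2-SVP, the barrier in electronic energy above the separated molecules in the gas phase comes to 9.6 kcal/mol at B3LYP-D3(BJ)/def2-SVP, 15.6 kcal/mol at M06-2X/6-311+G(d,p), 9.5 kcal/mol at PBE0-D3(BJ)/def2-SVP, 17.8 kcal/mol at PBE0-D3(BJ)/def2-TZVP and 21.3 kcal/mol at ωB97M-V/def2-TZVP. The blind forecast of 17.0 kcal/mol for the barrier in electronic energy above the separated molecules at ωB97M-V/def2-TZVP//B3LYP-D3(BJ)/def2-SVP in the gas phase was 4.3 kcal/mol too low.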